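The reactant `Oc1ccc([C:3]([O:2][CH2:1][CH:5]=[CH2:4])=[CH2:6])cc1` is an allyl vinyl ether. Its oxygen O2 links the methylene carbon C1 of an allyl group to the vinyl carbon C3. C3 carries a para-hydroxyphenyl ring and is doubly bonded to the terminal methylene C6. On the allyl side, C1 is joined to C5, and C5 is doubly bonded to the terminal methylene C4; this part carries only hydrogens. The product `Oc1ccc([C:3](=[O:2])[CH2:6][CH2:4][CH:5]=[CH2:1])cc1` is an aryl ketone with a butenyl chain. Reading one structure against the other gives the whole change: C6-C4 forms, O2-C1 breaks, C3-O2 rises to a double bond, C1-C5 rises to a double bond, C6-C3 drops to a single bond, and C5-C4 drops to a single bond. The reacting atoms C6, C3, O2, C1, C5 and C4 close a ring of six atoms at the transition state.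

The fork lies in the shape of that ring alone. Both paths start from the same ether, change the same six bonds and end at the same ketone; one goes through a boat transition state, the other through a chair.

From the structures alone, the forecaster reasoned that a chair would keep the six atoms staggered and their substituents out of each other's way. The forecaster pictured the boat as eclipsed along the array, with C3 and C5 brought face to face in a way that should be repulsive. Eclipsed hydrogens were expected to add a torsional penalty to the boat. The forecaster judged that the aryl ring on C3 would be forced into no bad position in either shape, and that its conjugation should help both transition states about equally. The forecaster expected that the chair path would have the lower barrier, by the intrinsic preference of an acyclic six-atom array and without extra penalty from substituents.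

As to the convention of the energies, barriers are counted from the reactant at its lowest located minimum; unless something else is named they are given in electronic energy, in the gas phase, at ωB97M-V/def2-TZVP//B3LYP-D3(BJ)/def2-SVP. On the question of which shape, the blind forecast that the chair path would have the lower barrier holds: the barrier in electronic energy above the reactant at its lowest located minimum at ωB97M-V/def2-TZVP//B3LYP-D3(BJ)/def2-SVP in the gas phase on the boat path, 33.7 kcal/mol, is higher than that on the chair path, 29.0 kcal/mol. The blind forecast of 6.0 kcal/mol for the gap by which the chair path would lie below the other, both barriers taken in electronic energy above the reactant at its lowest located minimum at ωB97M-V/def2-TZVP//B3LYP-D3(BJ)/def2-SVP in the gas phase, came out 1.3 kcal/mol too large, which counts as a hit.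

Taking the boat path as far as its saddle point calls for a measure of bonding: bond orders are Wiberg bond orders in the IAO basis, at B3LYP-D3(BJ)/def2-SVP. For the carbon-oxygen bond of the ether, O2-C1 has covered 54% of the way to its product bond order at the boat transition state, and O2-C1 is further along than C6-C4 at the boat transition state. The six bond changes of this path come to a synchronicity of 0.71 at the boat transition state.

On the chair path the same carbon-oxygen bond is the one to look at, and O2-C1 has covered 48% of the way to its product bond order at the chair transition state. The calculation assigns this saddle point a synchronicity of 0.82 at the chair transition state.

Where along the way from ether to ketone do the two saddle points stand? In the calculation, the transition state is central in both paths. What the two shapes share is stated next: the two paths are about the same in the mean share of their change in bond order that the two forming and breaking bonds have made and the share of its change in bond order that C6-C4 has made, all at the transition state. Two quantities set them apart. For the breaking bond, the share of its change in bond order that O2-C1 has made at the chair transition state, 48%, is smaller than that at the boat transition state, 54%. For the evenness of the six changes, the synchronicity at the chair transition state, 0.82, is larger than that at the boat transition state, 0.71.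

The two paths have the same end points, and for the energy released the reaction energy in electronic energy between the separate, relaxed molecules of the two sides at ωB97M-V/def2-TZVP//B3LYP-D3(BJ)/def2-SVP in the gas phase on the chair path, -22.3 kcal/mol, and that on the boat path, -22.3 kcal/mol, are about the same.

The barriers can also be read at the level of the geometries themselves, where the barrier in electronic energy above the reactant at its lowest located minimum at B3LYP-D3(BJ)/def2-SVP in the gas phase on the boat path, 27.7 kcal/mol, is higher than that on the chair path, 23.8 kcal/mol.

Back at the level of the convention, the barrier in electronic energy above the reactant at its lowest located minimum at ωB97M-V/def2-TZVP//B3LYP-D3(BJ)/def2-SVP in the gas phase of the boat path lies 4.7 kcal/mol above that of the chair path. The computed verdict is that the chair path is favoured over the boat path, of the paths computed.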